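`CO[C:7]1=[CH:3][C@H:9](OC(C)=O)[C:2]1=O`

Which bonds are broken and which are made among C2, C3, C7 and C9 in `CO[C:7]1=[CH:3][C@H:9](OC(C)=O)[C:2]1=O>>CO[C:7](/[CH:3]=[CH:9]\OC(C)=O)=[C:2]=O`?

The step drawn here, read from left to right, is an electrocyclic ring opening of a cyclobutenone to a vinylketene.

What is the molecule on the left? It is a ring of four carbon atoms carrying a ketone, a ring double bond, a methoxy group and an acetoxy group.

What is the molecule on the right? It is an open chain of four carbon atoms with a ketene at one end and an alkene bearing the acetoxy group at the other, and it contains no ring.

Which bond is gone? C2-C9 breaks, and this is the one connection between atoms that the drawing loses. It opens the ring.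

Which bonds are new? Two atoms joined on the right are always joined on the left as well, and the new bonds are second bonds between neighbours. C2-C7 rises to a double bond, which makes the ketene. C3-C9 rises to a double bond, which makes the alkene. C7-C3 drops to a single bond.

What sits at the reacting atoms? C7 bears the methoxy group. C9 bears the acetoxy group and one hydrogen, and C3 bears one hydrogen. C2 is a ketone carbon on the left and the carbonyl carbon of the ketene on the right. C9 is a stereocentre on the left and an alkene carbon on the right. C3-C9 is drawn with C7 and the acetoxy oxygen cis to each other.

Each reaction energy is the difference between the reactant and the product, each at its lowest located minimum: what the product side has, less what the reactant side has; energies, geometries and harmonic frequencies alike come from B3LYP-D3(BJ)/def2-SVP, gas phase; in this class one molecule becomes another; each species counts as an ideal gas at 1 atm, 298.15 K. This step's reaction energy: 6.8 kcal/mol in electronic energy, 4.9 kcal/mol in free energy; the correction is -1.9 kcal/mol. The entropy term alone comes to -1.2 kcal/mol: as many molecules leave as entered, and what changes is mostly vibration; the rest of the correction, -0.7 kcal/mol, is zero-point energy and thermal enthalpy. Leaving the class aside and counting all 14,077 computed steps in which one molecule becomes another, none larger than 26 non-hydrogen atoms, the median of the corrections is 0.0 kcal/mol and four in five fall between -1.7 kcal/mol and +2.8 kcal/mol; so a step of no known class is estimated by its electronic reaction energy unchanged, with 2.8 kcal/mol as the margin. Among 919 counted steps of this class the median correction is -1.8 kcal/mol; -2.7 kcal/mol to -0.9 kcal/mol holds four in five; this step's own correction lies inside that range. The class's rule gives a further step's reaction energy in free energy as its electronic reaction energy less 1.8 kcal/mol, give or take 0.9 kcal/mol (how far that range reaches from its median); both margins are on the correction between the two kinds of energy, neither on the level's own error. Here the rule by the count of molecules leaves 6.8 kcal/mol as it stands, and the calculation gives 4.9 kcal/mol: a gap of 1.9 kcal/mol, inside that rule's margin of 2.8 kcal/mol. The class's rule, worked likewise: 6.8 kcal/mol less 1.8 kcal/mol gives 5.0 kcal/mol, 0.1 kcal/mol from the computed 4.9 kcal/mol, inside the class's margin of 0.9 kcal/mol; of the two the class's rule lands nearer.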